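How high is the barrier of this step? That is a fair question, and the drawing comes first, as it tells us which atoms to watch.

`[Au+:1]<-1(<-[C:6]2N(C=CN2c2c(cccc2C)C)c2c(C)cccc2C)<-[C:7](#[CH:2]1)C[NH:3][C:8](CC[O:5]/N=C(\CC)C(C)C)=[O:4]>>[Au:1](<-[C:6]1N(c2c(C)cccc2C)C=CN1c1c(cccc1C)C)/[CH:2]=[C:7]1\C[NH+:3]=[C:8]([O:4]1)CC[O:5]/N=C(/C(C)C)CC`

The origin of both energies and geometries is OrbMol v2 (a neural network potential). In the starting complex Au1 holds a dixylyl imidazolylidene carbene. C6 is the carbene carbon, set between the ring nitrogens, and Au1-C6 stays in place on both sides of the step. The same gold atom also holds the carbon-carbon triple bond C2-C7 side-on. C2 carries a hydrogen, and C7 carries a methylene group bonded to a nitrogen. That nitrogen bears H3 and the carbonyl carbon C8, and O4 is the carbonyl oxygen. An ethylene chain joins C8 to O5, and O5 is bonded to the nitrogen of an oxime ether whose carbon carries an ethyl and an isopropyl group. This oxime ether end keeps all its bonds through the step.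

As the drawing has it, C7-O4 forms while Au1-C7 breaks. The step is the closure of a five-membered ring by an amide oxygen on a gold-bound alkyne. The new ring holds O4, C7, the methylene carbon, the nitrogen and C8. In the final form Au1 sits on C2 alone, and C2 is bonded to C7 by a double bond outside the ring. Within the ring, N3-C8 has become a double bond and O4-C8 a single bond. The ring nitrogen carries H3 and the formal positive charge. The complex is a singly charged cation, computed without a counterion.

The drawing leaves the shape open. How far apart are C7 and O4, and how far has Au1 moved off C7?

At the saddle point C7-O4 is 2.14 Å, after the step 1.47 Å. Before the step Au1-C7 is 2.27 Å, at the saddle point 2.57 Å, after the step 2.92 Å.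

What becomes of the link from Au1 to C2, of the alkyne, and of the carbonyl?

Au1-C2 is 2.20 Å before the step, 2.11 Å at the saddle point and 2.04 Å after the step. C2-C7 goes from 1.22 Å before the step to 1.25 Å at the saddle and to 1.31 Å after the step. O4-C8 is 1.22 Å before the step, 1.23 Å in the transition structure and 1.29 Å after the step.

What does the line through the gold atom do?

The angle C6-Au1-C2 passes from 177° in the transition state to 174° after the step.

Does H3 keep its contact with O5?

The contact H3···O5 is 2.0 Å at all three points.

The energies come last. OrbMol v2 approximates ωB97M-V/def2-TZVPD, and a small network taught at that level on similar steps corrected its electronic energies. The electronic energies hold no zero-point energy. The scale is gas-phase electronic energy, from the first minimum. The answer to your question is a climb of 4.1 kcal/mol to the saddle point. One initial conformer stands behind the barrier. Counted from the start, the final form is 12.6 kcal/mol lower. This is a single step of the cycle, from a complex treated as formed.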